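`CO/[CH:8]=[CH:3]/[CH:6]=[CH:2]/C.FC(F)(F)[CH:7]=[O:1]>>CO[C@H:8]1[CH:3]=[CH:6][C@@H:2](C)[C@@H:7](C(F)(F)F)[O:1]1`

`C/[CH:2]=[CH:6]/[CH:3]=[CH:8]/C=O.FC(F)(F)[CH:7]=[O:1]>>C[C@@H:2]1[CH:6]=[CH:3][C@H:8](C=O)[O:1][C@@H:7]1C(F)(F)F`

Taken from left to right as drawn, the one reaction is a hetero-Diels-Alder reaction of a diene with a heterodienophile and so is the other.

The single change between the two structures lies on C8: the methoxy member carries a methoxy group on this carbon, the formyl member a formyl group. The left-hand side of each reaction holds two separate molecules. One is an open chain with the double bonds C3-C8 and C2-C6, joined through C6-C3, and with a methyl group on C2. The other is an aldehyde in which C7 bears a trifluoromethyl group and a double bond to O1. The right-hand side of each reaction holds one molecule, a six-membered ring made up of C8, C3, C6, C2, C7 and O1. This ring has two bonds that the left-hand side lacks: C2-C7 forms and C8-O1 forms. The double bonds C2-C6, C3-C8 and C7-O1 are gone, each drops to a single bond, and C6-C3 rises to a double bond. The changed group sits directly on an atom whose bonds change, on both sides: on the left-hand side on the chain-end carbon C8, doubly bonded to C3, and on the right-hand side on the ring carbon C8, bonded to O1 and C3.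

Reactants and products keep their gas-phase structures, and the solvent model is applied to these in a single-point calculation; neither the kind of energy nor the level changes: each number is an electronic reaction energy at B3LYP-D3(BJ)/def2-SVP; which member has the lower, that is the more negative, reaction energy is said only for differences above 1.0 kcal/mol; both reaction energies are defined alike: the difference between the separate, relaxed molecules of the two sides, with the left-hand side subtracted.

In the gas phase the methoxy member shows a reaction energy of -34.3 kcal/mol, the formyl member one of -26.0 kcal/mol; the methoxy member's reaction energy is the lower of the two, by 8.3 kcal/mol.

For the reaction energy in a conductor-like polarizable continuum model of acetonitrile the calculation returns -32.6 kcal/mol for the methoxy member and -22.5 kcal/mol for the formyl member; the methoxy member's reaction energy is the lower of the two, by 10.1 kcal/mol.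

On paper, the formyl member's reaction forwards and the methoxy member's backwards add up to an exchange, whose energy is the formyl member's reaction energy less the methoxy member's.

As the medium changes, the methoxy member's reaction energy shifts by +1.7 kcal/mol, the formyl member's by +3.5 kcal/mol; with its sign, the difference is +8.3 kcal/mol before and +10.1 kcal/mol after the change, 1.8 kcal/mol apart.

In this class, where 479 pairs of 470 reactions are counted, 0.6 kcal/mol is the median size of a difference's change, 2.1 kcal/mol that of a reaction energy's shift; in eight pairs out of ten the change is 1.3 kcal/mol or less; for the 337 pairs that can be ranked in the gas phase, the ranking in the conductor-like model of acetonitrile is the same in 318, reversed in 1 and too close to call in 18; that count includes this pair.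

For a pair of the class that was not counted, the difference in the gas phase is kept as the estimate in the conductor-like model of acetonitrile, with 1.3 kcal/mol either way covering eight cases out of ten; of the 337 ranked pairs the ranking survives in 318; for a single reaction energy the median shift is 2.1 kcal/mol, two times the difference's 0.6 kcal/mol or more; whether the continuum model is right in itself, these counts do not say.

For this pair the rule is off by 1.8 kcal/mol, a miss outside the 1.3 kcal/mol that covers eight pairs in ten; the methoxy member stays the lower member, in the gas phase and in the conductor-like model of acetonitrile.

How often such an estimate holds was counted on some computed cases of the class; for further cases it may hold less often.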